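The diene `[CH2:1]=[CH:7]/[CH:3]=[CH:2]/C` carries a methyl group on C2, one end of its four-carbon chain; the other end, C1, is an unsubstituted methylene. Between them lie C3 and C7. In the second molecule, `O=C1[CH:4]=[CH:8]C(=O)N1C1CC1`, C4 and C8 are joined by a double bond inside the imide ring. Each of them sits next to a carbonyl group, and the ring nitrogen bears a cyclopropyl group.

What has to change to reach `C[C@@H:2]1[CH:3]=[CH:7][CH2:1][C@@H:4]2C(=O)N(C3CC3)C(=O)[C@H:8]12`? Two new bonds are drawn: C1-C4 forms and C2-C8 forms. C1-C7 drops to a single bond, C3-C2 drops to a single bond, and C4-C8 drops to a single bond, while C7-C3 rises to a double bond. The product is a cyclohexene joined to the imide ring along C4-C8, with the methyl group on the carbon next to the ring junction. The whole step reads `C/[CH:2]=[CH:3]/[CH:7]=[CH2:1].O=C1N(C2CC2)C(=O)[CH:8]=[CH:4]1>>C[C@@H:2]1[CH:3]=[CH:7][CH2:1][C@@H:4]2C(=O)N(C3CC3)C(=O)[C@H:8]12`.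

What shape does the saddle point have? There the reacting atoms form a ring of six atoms, and the arrangement is endo.

How high is the barrier, and how does the number depend on the level that is named with it? The saddle point and the minima on both sides were optimised once; every other level is a single point on those structures. On conventions, the level is B3LYP-D3(BJ)/def2-SVP in the gas phase and the energies are given in electronic energy, unless something else is named; a barrier is counted from the separated molecules.

Starting with the geometry's own level, the calculation gives a barrier in electronic energy above the separated molecules at B3LYP-D3(BJ)/def2-SVP in the gas phase that comes to 3.4 kcal/mol.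

What comes out when the dispersion term is left off? The answer for this saddle point is a barrier in electronic energy above the separated molecules at B3LYP/def2-SVP//B3LYP-D3(BJ)/def2-SVP in the gas phase that comes to 16.6 kcal/mol. The next level in the row yields a barrier in electronic energy above the separated molecules at M06-2X/6-31G(d)//B3LYP-D3(BJ)/def2-SVP in the gas phase that comes to 6.2 kcal/mol. The remaining one returns a barrier in electronic energy above the separated molecules at PBE0-D3(BJ)/def2-SVP//B3LYP-D3(BJ)/def2-SVP in the gas phase that comes to 1.6 kcal/mol.

What does each of these levels say about the energy between the two sides? The optimisation level has a reaction energy in electronic energy between the separate, relaxed molecules of the two sides at B3LYP-D3(BJ)/def2-SVP in the gas phase that comes to -47.3 kcal/mol. With the dispersion term removed there is a reaction energy in electronic energy between the separate, relaxed molecules of the two sides at B3LYP/def2-SVP//B3LYP-D3(BJ)/def2-SVP in the gas phase that comes to -36.6 kcal/mol. Then comes a reaction energy in electronic energy between the separate, relaxed molecules of the two sides at M06-2X/6-31G(d)//B3LYP-D3(BJ)/def2-SVP in the gas phase that comes to -52.5 kcal/mol. The row closes with a reaction energy in electronic energy between the separate, relaxed molecules of the two sides at PBE0-D3(BJ)/def2-SVP//B3LYP-D3(BJ)/def2-SVP in the gas phase that comes to -57.3 kcal/mol.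

How do the barriers stand against the geometry's own level? As for the dispersion term, at B3LYP-D3(BJ)/def2-SVP, in electronic energy, the D3(BJ) dispersion term lowers the barrier, counted from the separated molecules, by 13.2 kcal/mol. For the next level, going from B3LYP-D3(BJ)/def2-SVP to M06-2X/6-31G(d)//B3LYP-D3(BJ)/def2-SVP, in electronic energy in the gas phase, raises the barrier, counted from the separated molecules, by 2.8 kcal/mol. Finally, going from B3LYP-D3(BJ)/def2-SVP to PBE0-D3(BJ)/def2-SVP//B3LYP-D3(BJ)/def2-SVP, in electronic energy in the gas phase, lowers the barrier, counted from the separated molecules, by 1.7 kcal/mol.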